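Question: in this step, which bonds change between which labelled atoms, and what sits at the reacting atoms as drawn?

As drawn, `C=C/[CH:9]=[N+:2](/C)[O-:8].C[C:3]([N+](=O)[O-])=[CH2:7]>>C=C[C@H:9]1[N:2](C)[O:8][CH2:7][C@@:3]1(C)[N+](=O)[O-]` carries a vinyl group on C9 and a methyl group on N2 of one reactant, and a methyl group and a nitro group on C3 of the other, whose second alkene carbon, C7, is a methylene end. The step drawn here, read from left to right, is a 1,3-dipolar cycloaddition of a nitrone to an alkene.

In the nitrone, C9 bears one hydrogen and a double bond to N2; N2 holds the formal positive charge and O8 the formal negative one. The alkene has its double bond between C3 and C7. Two bonds form: C9-C3 joins the carbon end of the nitrone to the nitro-bearing carbon, and O8-C7 joins the oxygen to the methylene end. C9-N2 drops to a single bond, and C3-C7 drops to a single bond. The reacting atoms form a ring of five atoms at the saddle point, and the transition state is exo, with the nitro group as reference. The product is an isoxazolidine with the ring atoms O8, N2, C9, C3 and C7, and it has no formal charge on N2 or O8. C9 and C3 are drawn as stereocentres.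

Every barrier is taken from the separated molecules; barriers are told in electronic energy, at B3LYP-D3(BJ)/def2-SVP; the geometries are those optimised in the gas phase, and a solvent model enters by single-point energies on them. For this step the calculation gives a barrier of 6.1 kcal/mol in the gas phase and of 6.4 kcal/mol in a conductor-like polarizable continuum model of acetonitrile, a shift of +0.3 kcal/mol with the change of medium. With 489 steps of this class counted, the shifts centre on a median of +3.0 kcal/mol, with eight of ten inside +1.6 kcal/mol to +4.4 kcal/mol; this step, itself counted, lies below that span. Where a further step of this class comes in, add 3.0 kcal/mol to the value in the gas phase, and the result estimates that step's barrier in the conductor-like model of acetonitrile; that estimate has a margin of 1.4 kcal/mol, the farthest that the span runs from its median; the margin is as wide as the shift scatters in the class and says nothing of a model's accuracy. With this step's own numbers the rule reads 6.1 kcal/mol plus 3.0 kcal/mol, or 9.1 kcal/mol, and the calculation in the conductor-like model of acetonitrile has 6.4 kcal/mol, a distance of 2.7 kcal/mol, outside the margin; the barrier in the gas phase, left as it is, lies 0.3 kcal/mol from the value computed in the conductor-like model of acetonitrile: nearer than the rule's estimate.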